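A: One bond forms and one breaks in `C[C:10]#[N+:3][N-:6][C:8](c1c(F)c(F)c(F)c(F)c1F)=[C:5](C)[CH3:2]>>C/[CH:10]=[N:3]/[N:6]=[C:8](/c1c(F)c(F)c(F)c(F)c1F)[C:5](C)=[CH2:2]`: H2-C10 forms and H2-C2 breaks.

B: Only those two? What happens to the atoms between C2 and C10?

A: Those are the bonds to hydrogen. The chain C2, C5, C8, N6, N3, C10 holds six heavy atoms, and the drawing rewrites it. C2-C5 rises to a double bond, C5-C8 drops to a single bond, and C8-N6 rises to a double bond. N3-C10 is drawn triple in the reactant and double in the product. The formal charges on N3 and N6 are gone from the product. The pentafluorophenyl group stays on C8 throughout, and C5 keeps its second methyl group.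

B: What do we call the step?

A: As drawn, from left to right, this step is a [1,6] shift of hydrogen from a methyl group, cis to the dipole on the far carbon of the vinyl group, to the nitrile carbon of an N-vinyl nitrile imine, giving an azine. This shift is one of two rival steps of this nitrile imine, and this calculation does not show it to beat the other, ring closure to a 4H-pyrazole.

B: So what remains open for this shift? How high is the saddle point, and how far does that number differ from level to level?

A: The saddle point and the minima on both sides were optimised at B3LYP-D3(BJ)/def2-SVP, and every other level is a single point on those geometries. Unless something else is named, an energy here is an electronic energy at B3LYP-D3(BJ)/def2-SVP in the gas phase and a barrier is counted from the reactant at its lowest located minimum.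

B: Take the other levels in turn. What about the level of the same name on another basis set?

A: Going from B3LYP-D3(BJ)/def2-SVP to B3LYP-D3(BJ)/6-31G(d)//B3LYP-D3(BJ)/def2-SVP, in electronic energy in the gas phase, moves the barrier, counted from the reactant at its lowest located minimum, by 0.9 kcal/mol: the two values count as about the same.

B: Next, another functional on that basis set.

A: Going from B3LYP-D3(BJ)/def2-SVP to M06-2X/6-31G(d)//B3LYP-D3(BJ)/def2-SVP, in electronic energy in the gas phase, raises the barrier, counted from the reactant at its lowest located minimum, by 1.1 kcal/mol.

B: And the level that differs in both names?

A: Going from B3LYP-D3(BJ)/def2-SVP to ωB97X-D/def2-TZVP//B3LYP-D3(BJ)/def2-SVP, in electronic energy in the gas phase, raises the barrier, counted from the reactant at its lowest located minimum, by 1.9 kcal/mol.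

B: Now the barriers themselves, in that order.

A: With the saddle point and the minima on both sides kept as optimised at B3LYP-D3(BJ)/def2-SVP, the barrier in electronic energy above the reactant at its lowest located minimum in the gas phase comes to 24.6 kcal/mol at B3LYP-D3(BJ)/def2-SVP, 23.7 kcal/mol at B3LYP-D3(BJ)/6-31G(d), 25.7 kcal/mol at M06-2X/6-31G(d) and 26.5 kcal/mol at ωB97X-D/def2-TZVP.

B: What does the whole step release or cost, from the reactant to the azine, at each level?

A: The step comes out with a reaction energy of -16.1 kcal/mol at B3LYP-D3(BJ)/def2-SVP in the gas phase, in electronic energy, between the reactant and the product, each at its lowest located minimum. Next stands a reaction energy of -18.5 kcal/mol at B3LYP-D3(BJ)/6-31G(d)//B3LYP-D3(BJ)/def2-SVP in the gas phase, in electronic energy, between the reactant and the product, each at its lowest located minimum. Then comes a reaction energy of -20.5 kcal/mol at M06-2X/6-31G(d)//B3LYP-D3(BJ)/def2-SVP in the gas phase, in electronic energy, between the reactant and the product, each at its lowest located minimum. The final level of the row gives a reaction energy of -20.5 kcal/mol at ωB97X-D/def2-TZVP//B3LYP-D3(BJ)/def2-SVP in the gas phase, in electronic energy, between the reactant and the product, each at its lowest located minimum.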